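`O=[CH:5][CH2:3][C:7]#[C:2][CH2:1]O>>O=[CH2:5].O[CH:1]=[C:2]=[C:7]=[CH2:3]`

Of the two carbons of the triple bond, or of any other carbon of the chain between the aldehyde group and the alcohol group, whose charge turns most toward negative on the way to the transition state?

The reactant `O=[CH:5][CH2:3][C:7]#[C:2][CH2:1]O` is a chain with an aldehyde group at one end, a methylene group, a triple bond and a hydroxymethyl group at the other end. The products are formaldehyde, `O=[CH2:5]`, and a hydroxy-substituted cumulene of four carbons, `O[CH:1]=[C:2]=[C:7]=[CH2:3]`. As drawn, C5-H1 forms, while C1-H1 and C3-C5 break. In the calculation, where the path ends, the product molecules lie side by side in one complex.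

Reactant end of the path, transition state, product end: in that order, the named atoms' IAO charges, at B3LYP-D3(BJ)/def2-SVP, in e: H1 0.13, 0.07, 0.13; C1 -0.04, 0.11, 0.09; C2 -0.07, -0.20, -0.17; C7 -0.06, 0.04, 0.01; C3 -0.31, -0.32, -0.37; C5 0.28, 0.17, 0.17.

C2 is the carbon of the triple bond that is joined to the carbon bearing the hydroxyl group, and among the named atoms C2 has become more negative by 0.13 e on the way to the transition state, more than any other.

C1 is that hydroxyl-bearing carbon itself, the atom from which H1 departs, and the largest shift toward positive charge among the named atoms on the way to the transition state is C1's: 0.15 e.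

Most of the shift in charge on the named atoms is done by the transition state.

The Wiberg bond orders (IAO basis, at B3LYP-D3(BJ)/def2-SVP) of the bonds that change, again at the reactant end of the path, the transition state and the product end: C5-H1 0.00, 0.49, 0.91; C1-H1 0.92, 0.43, 0.00; C3-C5 0.96, 0.49, 0.00; C1-C2 1.05, 1.20, 1.65; C2-C7 2.79, 2.36, 2.07; C7-C3 1.06, 1.39, 1.80.

The transition state has a single imaginary frequency of 1176i cm-1; of the stretching of the three forming and breaking bonds in that mode C1-H1 and C5-H1 make up the largest shares, 50% and 48%.

The Wiberg orders of an atom's own changing bonds, summed at the reactant end of the path, then at the transition state, then at the product end: C2 (C1-C2 and C2-C7): 3.84, 3.56, 3.72, with its lowest value at the transition state; C1 (C1-H1 and C1-C2): 1.97, 1.63, 1.65, with a value at the transition state that is neither its lowest nor its highest by as much as 0.10.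

For the passage of H1 to the aldehyde carbon C5 through the ring of six reacting atoms, the calculation finds an 84.8 kcal/mol barrier in electronic energy above the minimum at the reactant end of the path at ωB97M-V/def2-TZVP//B3LYP-D3(BJ)/def2-SVP in the gas phase.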